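Start with what sits on the reacting atoms in `[CH:6]#[N+:2][NH-:8].c1csc([C:5]#[CH:3])c1>>c1csc(-[c:5]2[cH:6][n:2][nH:8][cH:3]2)c1`: one hydrogen each on C6, N8 and C3, and a thiophene ring on C5. As drawn, from left to right, this step is a 1,3-dipolar cycloaddition of a nitrile imine to an alkyne.

What are the two molecules? One, `[CH:6]#[N+:2][NH-:8]`, is a chain of three heavy atoms: C6 is joined to N2 by a triple bond and N2 is joined to N8 by a single bond, with the formal positive charge on N2 and the formal negative charge on N8. Which atoms of that chain carry hydrogen? You find one on each end, on C6 and on N8, and none on the middle atom N2. The other molecule, `[CH:3]#[C:5]c1cccs1`, is a thiophene with an ethynyl group. Where does that group stand? It stands on the ring carbon next to sulfur: C5 is bonded to that carbon, and C3 is the terminal carbon with its hydrogen, joined to C5 by a triple bond. One alkyne carbon therefore bears the thiophene, and the other bears only hydrogen.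

Which bonds must change? Two new bonds form, C6-C5 and N8-C3: C6 bonds to the alkyne carbon that bears the thiophene, and N8 bonds to the terminal one. The triple bonds C6-N2 and C5-C3 each end up as bonds of a new ring. What do you have in the product, `c1csc(-[c:5]2[cH:6][n:2][nH:8][cH:3]2)c1`? A new ring of five atoms, a pyrazole, joined to the thiophene through C5. The formal charges are gone, and C6, C3 and N8 each carry one hydrogen.

The geometries come from B3LYP-D3(BJ)/def2-SVP; the barriers, electronic energies in the gas phase, count from the separated molecules. This step's barrier is 11.0 kcal/mol at M06-2X/def2-TZVP and 9.7 kcal/mol at ωB97M-V/def2-TZVP: it moves by -1.3 kcal/mol. Of its class 103 steps are computed alike: for them that move has a median of -1.5 kcal/mol, and eight of ten lie between -2.1 kcal/mol and -1.1 kcal/mol: this step lies inside that span. A next step of this class computed alike: its barrier at M06-2X/def2-TZVP plus the class's median, give or take 0.6 kcal/mol, is what to expect at ωB97M-V/def2-TZVP: it held in eight of ten or more of these steps. For this step the sum is 9.5 kcal/mol and the barrier at ωB97M-V/def2-TZVP 9.7 kcal/mol: 0.2 kcal/mol apart, within the allowance; taken as it is, the barrier at M06-2X/def2-TZVP misses that at ωB97M-V/def2-TZVP by 1.3 kcal/mol; this step is itself among the 103 steps counted.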